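Look at the reactant `C[C:3]12C[CH:1]([CH:9]=[CH:7]1)[CH2:4][O:8]2` and read off what sits where. C3 is a bridgehead that carries a methyl group, the oxygen O8 and the alkene carbon C7. C1 is the other bridgehead, bearing one hydrogen, the alkene carbon C9 and the methylene carbon C4. C4 and O8 are joined to each other, and an unlabelled methylene group links C1 and C3 on the other side.

What has to happen? The products are `C[C:3]1=[CH:7][CH:9]=[CH:1]C1` and `[O:8]=[CH2:4]`. C1-C4 breaks and C3-O8 breaks. C7-C9 drops to a single bond, while C3-C7 rises to a double bond, C1-C9 rises to a double bond and C4-O8 rises to a double bond. You are left with a methyl-substituted five-membered diene and formaldehyde.

What would you expect from the drawing alone? The forecaster reasoned that this is a cycloaddition running backwards. It reasoned that the trade of a single carbon-oxygen bond for a double one should help the fragmentation, so that the climb should stay below that of an all-carbon bicycle. The forecaster argued that O8 would take up electron density as it leaves C3, and that C3 would acquire allylic cation character supported by its methyl group. The forecaster thought that the methylene carbon C4 would get no such help, so it expected C3-O8 to change before C1-C4. The forecaster judged that the fragmentation should cost some energy overall, so it expected a transition state roughly midway. It expected a single transition state to link reactant and products, without an intermediate, so that the path would run in one stage.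

Now walk along the path with me. Two conventions come before anything else. For the energies, energies are given in electronic energy at B3LYP-D3(BJ)/def2-SVP in the gas phase, unless something else is named, and a barrier is counted from the minimum at the reactant end of the path. For the bonds, charges are IAO charges and bond orders are Wiberg bond orders in the IAO basis.

Where do the two bridgehead bonds stand on the way up? The calculation gives this answer: at 27% of the stretch of the path in which the bonds change the electronic energy at B3LYP-D3(BJ)/def2-SVP in the gas phase is 20.1 kcal/mol above the minimum at the reactant end of the path, with C1-C4 at 1.71 Å (bond order 0.81), C3-O8 at 1.96 Å (0.53).

How high is the top? The calculation gives a barrier of 25.6 kcal/mol in electronic energy above the minimum at the reactant end of the path at B3LYP-D3(BJ)/def2-SVP in the gas phase. On the same geometries it gives a barrier of 32.0 kcal/mol in electronic energy above the minimum at the reactant end of the path at ωB97M-V/def2-TZVP//B3LYP-D3(BJ)/def2-SVP in the gas phase. On the height: the blind forecast of 28.0 kcal/mol for the barrier in electronic energy above the minimum at the reactant end of the path at B3LYP-D3(BJ)/def2-SVP in the gas phase came out 2.4 kcal/mol too high.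

Where on the path does that top lie? On the position: the blind forecast that the transition state would be central holds: judged by how far the bond changes have come, the transition state is central.

Now keep your eye on formaldehyde as it leaves the ring. Near the product end of the stretch, the calculation finds that at 96% of the stretch of the path in which the bonds change the electronic energy at B3LYP-D3(BJ)/def2-SVP in the gas phase is 13.5 kcal/mol above the minimum at the reactant end of the path, with C1-C4 at 2.56 Å (bond order 0.10), C3-O8 at 2.54 Å (0.04).

Is there any stop on the way? On the shape of the path: the blind forecast that the path would run in one stage holds: the path runs in one stage.

And which of the two breaking bonds goes first? On the sequence: the forecast that C3-O8 would change before C1-C4 along the path has the numbers leaning in its favour: they put C3-O8 ahead, though not by enough on every measure for a firm call.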